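Which bonds have to be made and broken in `C[C:5](=O)[O:7]/[C:9](C)=[C:3](/C1CC1)[C:4](C(F)(F)F)=[O:1]>>C[C:5](=O)[O:1]/[C:4](C(F)(F)F)=[C:3](/C1CC1)[C:9](C)=[O:7]`, and what does the calculation say of its barrier?

The bond to be made is O1-C5, and the bond to be broken is O7-C5. As drawn, from left to right, this step is a 1,5-shift of an acyl group between the two oxygens of an enol ester of a 1,3-dicarbonyl compound.

Start with the reactant, `C[C:5](=O)[O:7]/[C:9](C)=[C:3](/C1CC1)[C:4](C(F)(F)F)=[O:1]`. C5 is the carbonyl carbon of the acyl group: it bears a methyl group and a doubly bonded oxygen, and its remaining bond goes to O7. O7 is the ester oxygen, and it links C5 to C9. C9 carries a methyl group and is joined by a double bond to C3. C3 holds the cyclopropyl group, a ring of three carbons, and a single bond to C4. C4 is a ketone carbon: it carries a trifluoromethyl group and is doubly bonded to O1. So O1 and O7 are the two oxygens between which C5 changes partners, and the chain O1, C4, C3, C9, O7 joins them.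

Four bonds of that chain change as well. O1-C4 drops to a single bond, and C3-C9 drops to a single bond. C4-C3 rises to a double bond, and C9-O7 rises to a double bond. C5 keeps its methyl group and its carbonyl oxygen, and C3 keeps the cyclopropyl group.

In the product, `C[C:5](=O)[O:1]/[C:4](=[C:3](\[C:9](C)=[O:7])C1CC1)C(F)(F)F`, O1 is the ester oxygen and carries the acyl group, C4 bears the trifluoromethyl group beside its new double bond to C3, and O7 is the ketone oxygen on C9.

Barriers from the reactant at its lowest located minimum, in electronic energy, in the gas phase, on geometries optimised at B3LYP-D3(BJ)/def2-SVP. +0.3 kcal/mol: by so much this step's barrier moves from B3LYP-D3(BJ)/def2-SVP, 13.1 kcal/mol, to B3LYP-D3(BJ)/def2-TZVP, 13.4 kcal/mol. Among the 160 steps of its class computed alike the median move is -0.1 kcal/mol; between -0.5 kcal/mol and +0.7 kcal/mol lie eight of ten: this step lies inside that span. A small median move, -0.1 kcal/mol: on a next step of this class computed alike allow for 0.8 kcal/mol around the barrier at B3LYP-D3(BJ)/def2-SVP with the median added: so near the sum came to the barrier at B3LYP-D3(BJ)/def2-TZVP in eight of ten or more of these steps. For this step too the sum came within the allowance: 13.0 kcal/mol, 0.4 kcal/mol from its barrier at B3LYP-D3(BJ)/def2-TZVP.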